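`C/[N+:4]([CH2-:9])=[CH:7]/[C:5](C)=O.C[Se][CH:2]=[CH2:3]>>C[Se][C@@H:2]1[CH2:9][N:4](C)[C@@H:7]([C:5](C)=O)[CH2:3]1`

`CC(=O)/[CH:7]=[N+:4](/C)[CH2-:9].O=[N+]([O-])[CH:2]=[CH2:3]>>CC(=O)[C@@H:7]1[N:4](C)[CH2:9][C@@H:2]([N+](=O)[O-])[CH2:3]1`

Taken from left to right as drawn, the one reaction is a 1,3-dipolar cycloaddition of an azomethine ylide to an alkene and so is the other.

Single change between the two drawings: the group on C2 of the alkene, a methylseleno group in the methylseleno member and a nitro group in the nitro member. Left-hand side, in each member: two molecules, the azomethine ylide and that alkene. In the ylide, N4 carries the positive charge and a double bond to C7, and C7 bears the acetyl group; C9 is a methylene end with the negative charge. In the alkene, C3 is the methylene end, double-bonded to C2. Right-hand side: one molecule, with a five-membered ring running C2, C9, N4, C7, C3 and back to C2. Two bonds are new there: C7-C3 forms and C9-C2 forms. No bond is lost entirely. The C3-C2 double bond drops to a single bond, the double bond at N4 is a single bond as well, and the charges on N4 and C9 are gone. Where the changed group sits: on C2 on both sides, directly on an atom whose bonds change. Selenium is the atom attached to C2 in the methylseleno member, and the nitro nitrogen is in the nitro member.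

One definition serves both members: right-hand side less left-hand side, taken between the separate, relaxed molecules of the two sides; only the kind of energy changes; level and medium stay B3LYP-D3(BJ)/def2-SVP and the gas phase; the structures of reactants and products were optimised once, at B3LYP-D3(BJ)/def2-SVP, and their harmonic frequencies come from that level too; two reaction energies within 1.0 kcal/mol of each other are too close to call; otherwise the more negative one is named as the lower; in the free energies the temperature is 298.15 K and each molecule is an ideal gas at 1 atm; both reactions join two molecules into one; the entropy lost with the free motion of two molecules enters only the free energy, with a plus sign.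

In electronic energy the reaction energy of the methylseleno member is -49.8 kcal/mol and that of the nitro member -53.3 kcal/mol: a difference of 3.5 kcal/mol, and the nitro member lies lower.

The methylseleno member has a reaction energy of -32.9 kcal/mol in free energy, the nitro member one of -35.5 kcal/mol: a difference of 2.6 kcal/mol, and the nitro member lies lower.

Subtracting the methylseleno member's reaction energy from the nitro member's gives the energy of a formal exchange: the nitro member's reaction forwards, the methylseleno member's backwards.

The methylseleno member's reaction energy shifts by +16.9 kcal/mol between electronic energy and free energy; the nitro member's shifts by +17.8 kcal/mol; the difference was -3.5 kcal/mol and becomes -2.6 kcal/mol: a change of 0.9 kcal/mol.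

Within the class (381 counted pairs from 354 reactions), the median sizes are 18.6 kcal/mol for the shift of a reaction energy and 0.5 kcal/mol for the change of a difference; in eight pairs out of ten the change stays at 1.0 kcal/mol or less; 298 pairs can be ranked in electronic energy, and in free energy the ranking is unchanged in 278, reversed in none and lost, as too close, in 20; this pair is part of that count.

If a further pair from the class is to be judged, the difference in free energy can be put equal to the one in electronic energy, a rule that is off by 1.0 kcal/mol or less eight times out of ten; of the 298 ranked pairs the ranking survives in 278; for a single reaction energy the median shift is 18.6 kcal/mol, two times the difference's 0.5 kcal/mol or more; whether the harmonic treatment is right in itself, these counts do not say.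

The rule, applied to this pair, misses by 0.9 kcal/mol, within the 1.0 kcal/mol allowed; the nitro member stays the lower member, in electronic energy and in free energy.

How often such an estimate holds was counted on some computed cases of the class; for further cases it may hold less often.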